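A: The forecaster could see the structures and the list of bonds that change, but it could see no number from the calculation. It had the level and the medium by name, and that was all.

B: Then give me what it had in front of it.

A: The step as drawn: `N#Cc1cccc([C:7]2=[C:6](Cl)[C@H:1]3CC[C@@H:3]2[C:5]3=[O:9])c1>>N#Cc1cccc([C:7]2=[CH:3]CC[CH:1]=[C:6]2Cl)c1.[C-:5]#[O+:9]`.

B: What do we call it?

A: As drawn, from left to right, this step is a cheletropic loss of carbon monoxide from a cyclic ketone to a diene.

B: Read the drawing for me. Where does everything sit?

A: C5 carries O9 and bridges the two bridgeheads, C1 and C3. A chain of two methylene groups also links C1 and C3, and it stays in the product. C6 bears the chlorine and C7 bears the aryl group with its cyano group. C6 and C7 are joined by a double bond in the reactant.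

B: And which bonds change?

A: C1-C5 and C3-C5 break, and C5 leaves with O9 as carbon monoxide. C1-C6 rises to a double bond, C7-C3 rises to a double bond, C5-O9 rises to a triple bond, and C6-C7 drops to a single bond.

B: What did the forecaster make of the height of the climb?

A: The forecaster reasoned that the double bond between C6 and C7 would supply the orbital for C5 to slide away while the two new double bonds developed. It expected the gain of a conjugated diene and of a very stable small molecule to make the step strongly downhill. It judged that the climb should be easy.

B: Which of the two bonds to C5 did it think would stretch further?

A: The forecaster argued that the aryl group on C7 would stabilise the partial radical or allylic character on the C3 side, but this is probably mistaken, as C7 would be the middle carbon of that allyl unit, where a group gives little stabilisation. On the same reasoning, the chlorine on C6 was thought to be the weaker stabiliser for the C1 side. It expected C3-C5 to be the longer of the two at the transition state, with C1-C5 the shorter.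

B: And the look of the saddle point?

A: It reasoned that an easy and strongly downhill step should have an early transition state.

B: Now the calculation. Take the lengths of the bonds to C5.

A: The optimised structures have C1-C5 at 1.55 Å at the reactant end of the path and C1-C5 at 2.16 Å at the transition state. The forecast of 2.05 Å for C1-C5 was 0.11 Å too short, which counts as a hit. The other bond runs from C3-C5 at 1.54 Å at the reactant end of the path to C3-C5 at 2.05 Å at the transition state. The forecast of 2.15 Å for C3-C5 was 0.10 Å too long, which counts as a hit. C1-C5 at the transition state, 2.16 Å, is longer than C3-C5, 2.05 Å. The forecast that C3-C5 would be the longer of the two does not hold.

B: How high is the climb?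

A: Energies are given in electronic energy at ωB97X-D/def2-TZVP//B3LYP-D3(BJ)/def2-SVP in the gas phase, unless something else is named, and a barrier is counted from the minimum at the reactant end of the path. For this step the calculation gives a barrier of 40.1 kcal/mol in electronic energy above the minimum at the reactant end of the path at ωB97X-D/def2-TZVP//B3LYP-D3(BJ)/def2-SVP in the gas phase. The blind forecast of 17.0 kcal/mol for the barrier in electronic energy above the minimum at the reactant end of the path at ωB97X-D/def2-TZVP//B3LYP-D3(BJ)/def2-SVP in the gas phase was 23.1 kcal/mol too low.

B: And the balance of the whole step?

A: The step comes with a reaction energy of 9.7 kcal/mol in electronic energy between the minima at the two ends of the path at ωB97X-D/def2-TZVP//B3LYP-D3(BJ)/def2-SVP in the gas phase. The forecast of a strongly downhill step does not hold at this level, where the step is uphill in electronic energy.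

B: Then on to the look of the transition state.

A: By bond order is meant the Wiberg bond order in the IAO basis, by charge the IAO charge, at B3LYP-D3(BJ)/def2-SVP. The saddle point has a bond order of 0.36 for C1-C5 at the transition state and a bond order of 0.42 for C3-C5. The ring bonds show a bond order of 1.39 for C1-C6, a bond order of 1.33 for C7-C3 and a bond order of 1.33 for C6-C7. The departing unit has a bond order of 2.24 for C5-O9.

B: What do the atoms carry?

A: The calculation has a charge of 0.40 e on C5 at the reactant end of the path and a charge of 0.19 e on C5 at the transition state. One bridgehead shows a charge of -0.17 e on C1 at the reactant end of the path and a charge of -0.13 e on C1 at the transition state. The other shows a charge of -0.16 e on C3 at the reactant end of the path and a charge of -0.10 e on C3 at the transition state.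

B: Is there any intermediate on the way, and how far have the two bonds to C5 come?

A: The path runs in one stage. The two breaking bonds have a synchronicity of 0.94 at the transition state. C1-C5 has made 60% of its change in bond order at the transition state, and C3-C5 has made 54% of its change in bond order. On average the two breaking bonds stand at 57% of their change in bond order. The blind forecast that the transition state would be early does not hold: the saddle point is central.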